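`[CH:6]#[N+:4][NH-:2].COC[C:7](C)=[CH2:8]`

The ring of atoms in which the bonds change has five members, C6, N4, N2, C8 and C7, and the reaction as drawn is `[CH:6]#[N+:4][NH-:2].COC[C:7](C)=[CH2:8]>>COC[C@@:7]1(C)[CH:6]=[N:4][NH:2][CH2:8]1`. As drawn, from left to right, this step is a 1,3-dipolar cycloaddition of a nitrile imine to an alkene. Two molecules stand on the left. The nitrile imine `[CH:6]#[N+:4][NH-:2]` is an open chain of three heavy atoms, with a formal positive charge on N4 and a formal negative charge on the terminal N2; C6, at its other end, and N2 each carry one hydrogen. The alkene `[CH2:8]=[C:7](C)COC` has a terminal methylene carbon, C8, and a disubstituted carbon, C7, which bears a methyl group and a methoxymethyl group. One molecule stands on the right, `COC[C@@:7]1(C)[CH:6]=[N:4][NH:2][CH2:8]1`, with a five-membered ring. Two bonds form: C6-C7 closes one side of the ring, and N2-C8 is the new bond on the other. C6-N4, drawn triple on the left, drops to a double bond, and C7-C8 drops to a single bond. The formal charges on N4 and N2 are absent from the right side. C7 is a stereocentre in the product, drawn with one configuration. The class is one in which two molecules become one; the level is B3LYP-D3(BJ)/def2-SVP in the gas phase, for geometries and harmonic frequencies too; both reaction energies are taken between the separate, relaxed molecules of the two sides, the reactant side's energy being taken off the product side's; 298.15 K, every species an ideal gas at 1 atm. This step's reaction energy is -62.6 kcal/mol in electronic energy and -43.1 kcal/mol in free energy: a correction of +19.5 kcal/mol. By itself the entropy term is +14.7 kcal/mol: of two molecules' translation and rotation only one molecule's is left in the product; the rest of the correction, +4.8 kcal/mol, is zero-point energy and thermal enthalpy. For the 22,021 computed steps of whatever class in which two molecules become one, the largest with 28 non-hydrogen atoms, the corrections centre on a median of +18.1 kcal/mol, with four in five between +16.1 kcal/mol and +19.7 kcal/mol; for a similar step of a class not counted here: add 18.1 kcal/mol to its electronic reaction energy; margin 2.0 kcal/mol. That count is mostly of cycloadditions, though, and a whole class of any kind can lie outside its margin, often at about 15 kcal/mol. +19.0 kcal/mol is the median correction of 324 counted steps of this one class; four in five of them lie from +18.1 kcal/mol to +20.4 kcal/mol; the step told here stands inside that range. With the class known, add 19.0 kcal/mol to a further step's electronic reaction energy to get the one in free energy, with a margin of 1.4 kcal/mol (how far that range reaches from its median); a margin here is on the correction alone, not on the reaction energy's own accuracy. For this step the count of molecules alone leads to -44.5 kcal/mol, the calculation to -43.1 kcal/mol: a gap of 1.4 kcal/mol, inside the count's margin of 2.0 kcal/mol. The class's rule on this step: -62.6 kcal/mol plus 19.0 kcal/mol gives -43.6 kcal/mol, 0.5 kcal/mol from the computed -43.1 kcal/mol, inside the class's margin of 1.4 kcal/mol; of the two the class's rule lands nearer.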